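The problem as it is set. Given the step `[H]/N=[C:9](/[NH:2]N)[C:1](C)(C)C>>C[CH:1](C)C.N=[C:9]=[N:2]N`, how high is the barrier, and how long are C1-H2, N2-H2 and C1-C9 at the transition state? On the convention wanted: energies are given in electronic energy at B3LYP-D3/TZVP in the gas phase, unless something else is named, and a barrier is counted from the reactant as the data set optimised it on its own. The energies are the RGD1 data set's own, at B3LYP-D3/TZVP; the set assigned the saddle point to this reaction with a trained classifier and reports no path followed from it at a DFT level; bond orders and charges are ours, at B3LYP-D3(BJ)/def2-SVP on the data set's geometries.

I begin with the reactant, `[H]/N=[C:9](/[NH:2]N)[C:1](C)(C)C`. C9 carries three things: an imine nitrogen by a double bond, the nitrogen N2, and the quaternary carbon C1 of the tert-butyl group. N2 carries H2 and an amino group. I commit to that reading.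

Now the products, `C[CH:1](C)C` and `N=[C:9]=[N:2]N`. In the hydrocarbon, C1 has the former H2 where it had C9. So C1-C9 breaks, N2-H2 breaks, and C1-H2 forms. In the other product C9 is double-bonded to both nitrogens, so N2-C9 rises to a double bond. One molecule becomes two.

Which atoms take part? C1, C9, N2 and H2. C1 is bonded to C9, C9 to N2, N2 to H2, and H2 must reach C1. That closes a ring of four atoms at the saddle point. I take that as the kind of transition state.

What would one expect from the structures alone? The forecaster reasoned that a four-centre elimination of this kind is orbitally awkward and should cost a good deal. It thought that C1 would take on carbanion-like character as its bond to C9 lengthens, and that the methyl groups would do nothing to steady it. The forecaster argued that the charge would never build up completely, since H2 would be arriving at C1 meanwhile. It reasoned that the amino group on N2 could feed lone-pair density into the growing cumulated system, and that this should help the product side. The forecaster pictured a tight ring, with the hydrogen expected roughly between N2 and C1 and the carbon-carbon bond expected to be partly cleaved.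

Now the geometry. For the ring, the calculation gives 1.43 Å for C1-H2 and 1.28 Å for N2-H2 and 2.15 Å for C1-C9 at the transition state. On the carbon-carbon distance: the forecast of 2.15 Å for C1-C9 came out exactly right, which counts as a hit. On the nitrogen-hydrogen distance: the forecast of 1.35 Å for N2-H2 came out 0.07 Å too long, which counts as a hit.

How far has each bond changed there? A word on definitions: charges are IAO charges and bond orders are Wiberg bond orders in the IAO basis, at B3LYP-D3(BJ)/def2-SVP on the data set's geometries. On the two breaking bonds: C1-C9 stands at 63% of its change in bond order at the transition state, and N2-H2 stands at 54% of its change in bond order. On the forming bond: C1-H2 stands at 33% of its change in bond order. One comparison the calculation allows: C1-C9 is further along than C1-H2 at the transition state. For the bond that turns double I find a bond order of 1.48 for N2-C9 at the transition state. On position: the saddle point is central.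

Does charge sit on C1? The calculation gives -0.11 e on C1 at the transition state and 0.28 e on H2.

Now the height. The calculation gives a barrier of 90.5 kcal/mol in electronic energy at B3LYP-D3/TZVP in the gas phase (above the reactant as the data set optimised it on its own). On the barrier: the blind forecast of 60.0 kcal/mol for the barrier in electronic energy at B3LYP-D3/TZVP in the gas phase (above the reactant as the data set optimised it on its own) came out 30.5 kcal/mol too low.

What of the two sides? The calculation gives a 21.2 kcal/mol reaction energy in electronic energy at B3LYP-D3/TZVP in the gas phase (between the molecules of the two sides, each as the data set optimised it on its own). For the way back it gives a 69.4 kcal/mol reverse barrier in electronic energy at B3LYP-D3/TZVP in the gas phase (above the separate products, each as the data set optimised it on its own).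

In short: a barrier of 90.5 kcal/mol in electronic energy at B3LYP-D3/TZVP in the gas phase (above the reactant as the data set optimised it on its own); C1-H2 at 1.43 Å and N2-H2 at 1.28 Å and C1-C9 at 2.15 Å at the transition state.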